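Start with the groups as drawn, in `N#CC[N:4]=[N+:8]=[N-:7].COC[C:9]#[CH:3]>>COC[c:9]1[n:4](CC#N)[n:8][n:7][cH:3]1`. N4, the inner nitrogen of the azide, is bonded to a methylene, and that methylene carries a cyano group. N8 stands in the middle of the azide chain with the formal plus charge. N7 stands at the open end with the formal minus charge and has no substituent. On the other partner, C9 is the inner alkyne carbon: it is bonded to a methylene that carries a methoxy group through its oxygen. C3 is the terminal alkyne carbon and carries one hydrogen.

As drawn, from left to right, this step is a 1,3-dipolar cycloaddition of an azide to an alkyne.

Two molecules go in and one comes out. The reacting set is five atoms: N4, N8 and N7 from the azide, C9 and C3 from the alkyne. The cyano group and the methoxy group are drawn the same on both sides of the arrow, and each stays one methylene away from its reacting atom.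

Two bonds form. N4-C9 forms between the substituted azide nitrogen and the substituted alkyne carbon. N7-C3 forms between the open end of the azide and the terminal alkyne carbon. No bond breaks in the drawing, and every atom of both molecules ends up in the one product. Three of the existing bonds change character: C9-C3 is drawn as a triple bond in the alkyne and becomes a ring bond, and N4-N8 and N8-N7 are drawn as double bonds in the azide and also become ring bonds.

The product holds one new five-membered ring of three nitrogens and two carbons, with no formal charges left. In it, N4 bears the cyanomethyl group, C9 next to it bears the methoxymethyl group, C3 keeps its hydrogen, and N8 and N7 bear nothing.

In this class two molecules meet at the saddle point; level, geometries and harmonic frequencies: B3LYP-D3(BJ)/def2-SVP; ideal gases, 298.15 K, 1 atm each; barriers count from the separated molecules.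

From electronic to Gibbs free energy a barrier adds three changes: zero-point energy, thermal enthalpy, and entropy times minus the temperature.

In electronic energy 8.4 kcal/mol, in free energy 21.7 kcal/mol: this reaction's correction comes to +13.3 kcal/mol.

Two molecules become one unit at the saddle point, so free motion turns into vibration: the entropy term alone comes to +12.8 kcal/mol.

132 reactions of the class are counted: their median correction is +12.4 kcal/mol, and four of five run from +11.5 kcal/mol to +14.1 kcal/mol; here it lies inside that range.

For a further reaction of the class: its electronic barrier plus 12.4 kcal/mol, margin 1.7 kcal/mol: enough in at least four of five counted reactions.

Here: 8.4 kcal/mol plus 12.4 kcal/mol makes 20.8 kcal/mol, against 21.7 kcal/mol computed: 0.9 kcal/mol apart, inside the margin. With the geometries unchanged, a better level, ωB97M-V/def2-TZVP, gives this step an electronic barrier of 15.4 kcal/mol.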